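The forecaster could see the structures, the bonds that change, the level and the medium. It could see no number of the calculation: neither the height of the barrier, nor the lengths of the forming bonds at the saddle point, nor where that point lies on the path.

The step as drawn is `CC(=O)[N-:3][N+:9](C)=[CH2:5].C[C:6]#[C:4]c1ncco1>>CC(=O)[N:3]1[N:9](C)[CH2:5][C:6](C)=[C:4]1c1ncco1`. As drawn, from left to right, this step is a 1,3-dipolar cycloaddition of an azomethine imine to an alkyne. Partner A is `[CH2:5]=[N+:9](C)[N-:3]C(C)=O`, which bears N3, C5 and N9, and partner B is `C[C:6]#[C:4]c1ncco1`, which bears C4 and C6.

What can be read off these structures? Partner A has a formal negative charge on N3 and a formal positive charge on N9, and C5 is a methylene end doubly bonded to N9. N3 carries the acetyl group, and N9 carries a methyl group. In partner B, C4 and C6 share the triple bond. C4 carries the oxazole ring, and C6 carries a methyl group. Two bonds form, C5-C6 and N3-C4. C5-N9 drops to a single bond, and C6-C4 drops to a double bond. The product contains a new five-membered ring.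

How high should the barrier be? The forecaster reasoned that the acetyl group on N3 would temper that nitrogen and raise the barrier. It argued that an alkyne would be a poorer partner than an alkene because the triple bond would have to bend. It expected the methyl group on C6 to add a further cost. The forecaster concluded that these costs would all go into the barrier.

How long should the forming bonds be at the saddle point? The forecaster reasoned that C5-C6 would run ahead because C5 would engage the alkyne carbon with the larger frontier coefficient. It expected N3-C4 to trail because the acetyl group would damp N3 and the oxazole ring would encumber C4.

Where should the saddle point lie on the path? The forecaster pictured an alkyne clearly bent at that point, with both new bonds still far from their final lengths. It concluded that the transition state would sit midway along the path.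

Now the calculation, and the geometry of the saddle point comes next. The optimised structure has a C5-C6 distance of 2.16 Å at the transition state. The forecast of 2.22 Å for C5-C6 came out 0.06 Å too long, which counts as a hit.

The partner bond of the new ring stands at an N3-C4 distance of 2.49 Å. The forecast of 2.50 Å for N3-C4 came out 0.01 Å too long, which counts as a hit. For scale, the finished ring has a C5-C6 distance of 1.51 Å at the product end of the path and an N3-C4 distance of 1.42 Å.

How high is the climb to this saddle point? What follows is electronic energy at ωB97M-V/def2-TZVP on geometries from B3LYP-D3(BJ)/def2-SVP in the gas phase, with each barrier counted from the complex of the two partners, wherever nothing else is named. The calculation gives a barrier of 15.1 kcal/mol at ωB97M-V/def2-TZVP//B3LYP-D3(BJ)/def2-SVP in the gas phase, in electronic energy, above the complex of the two partners. The blind forecast of 20.0 kcal/mol for the barrier in electronic energy above the complex of the two partners at ωB97M-V/def2-TZVP//B3LYP-D3(BJ)/def2-SVP in the gas phase came out 4.9 kcal/mol too high. The step as a whole comes with a reaction energy of -55.6 kcal/mol at ωB97M-V/def2-TZVP//B3LYP-D3(BJ)/def2-SVP in the gas phase, in electronic energy, between the minima at the two ends of the path.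

How far have the bonds come at the saddle point? The charges are IAO charges and the bond orders are of Wiberg's kind, in the IAO basis, at B3LYP-D3(BJ)/def2-SVP. The new bonds show a C5-C6 bond order of 0.33 at the transition state and an N3-C4 bond order of 0.17. The multiple bonds of the two partners show a C5-N9 bond order of 1.41 and a C6-C4 bond order of 2.42.

In terms of progress, C5-C6 stands at 33% of its change in bond order, and N3-C4 stands at 16% of its change in bond order. The two forming bonds have made 25% of their change in bond order on average. The two new bonds have a synchronicity of 0.66 at the transition state.

And the charge between the partners? Partner A has given up 0.05 e of charge at the transition state, and partner B has taken up 0.05 e of charge at the transition state.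

The blind forecast that the transition state would be central does not hold: the transition state is early.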